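Start with what the forecaster could see, and what it could not. You get the same view: the two structures, the bonds that change, the level, the medium and the question, and none of the calculation's numbers. Here is the step as drawn: `C1CC1[N+:7](=[CH2:8])[O-:3].O=C/[CH:5]=[CH:9]/C(F)(F)F>>O=C[C@H:5]1[CH2:8][N:7](C2CC2)[O:3][C@@H:9]1C(F)(F)F`. The step drawn here, read from left to right, is a 1,3-dipolar cycloaddition of a nitrone to an alkene. Partner A is `[CH2:8]=[N+:7]([O-:3])C1CC1`, which bears O3, N7 and C8, and partner B is `O=C/[CH:5]=[CH:9]/C(F)(F)F`, which bears C5 and C9.

Read the drawing forward. N7 carries the cyclopropyl ring and is bonded to O3 and to C8, the methylene end of partner A. In partner B, C5 bears the formyl group, C9 bears the trifluoromethyl group, and a double bond joins the two. What has to happen? C8-C5 and O3-C9 form, and a five-membered ring closes. C5-C9 and C8-N7 each drop to a single bond.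

Now think along with the forecaster. The forecaster reasoned that the formyl group on C5 and the trifluoromethyl group on C9 should both pull electron density out of the double bond. It reasoned that partner A would then act as the electron-rich partner. The forecaster expected both new bonds to form in a single step, to unequal extents. It expected the carbon-carbon bond to be the tighter at the saddle point, and it expected the oxygen-carbon bond to stay looser. The forecaster reasoned that two such groups on the alkene should make the addition fairly easy. It guessed one figure for the barrier and one length for each new bond. The forecaster judged that both forming bonds would still be long at the saddle point. It concluded that the transition state should sit near the middle of the path.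

Now the calculation. How high is the climb? To fix the terms, here the level is ωB97M-V/def2-TZVP//B3LYP-D3(BJ)/def2-SVP in the gas phase, energies are told in electronic energy and a barrier is measured from the separated molecules, save where something else is named. One set of structures, the saddle point and the minima on both sides as optimised at B3LYP-D3(BJ)/def2-SVP, gives a barrier in electronic energy above the separated molecules in the gas phase of 5.9 kcal/mol at B3LYP-D3(BJ)/def2-TZVP, 4.7 kcal/mol at M06-2X/def2-TZVP, 7.0 kcal/mol at ωB97X-D/def2-TZVP and 4.3 kcal/mol at ωB97M-V/def2-TZVP. The blind forecast of 12.0 kcal/mol for the barrier in electronic energy above the separated molecules at ωB97M-V/def2-TZVP//B3LYP-D3(BJ)/def2-SVP in the gas phase lies 7.7 kcal/mol over the calculated value. Beyond the saddle point comes a -34.7 kcal/mol reaction energy between the separate, relaxed molecules of the two sides, in electronic energy at ωB97M-V/def2-TZVP//B3LYP-D3(BJ)/def2-SVP in the gas phase.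

What does the saddle point cost the two partners? The electronic distortion energy of partner A at B3LYP-D3(BJ)/def2-SVP in the gas phase, 14.5 kcal/mol, and that of partner B, 13.6 kcal/mol, are about the same. Against that stands an electronic interaction energy of -28.9 kcal/mol between the two distorted partners at the transition state at B3LYP-D3(BJ)/def2-SVP in the gas phase.

How does the path get there? The path runs in one stage. At the saddle point the reacting atoms form a ring of five atoms, in an endo arrangement, with the formyl group s-cis to the C5-C9 double bond. Take the carbon-carbon contact: the optimised structure has C8-C5 at 2.17 Å at the transition state. The forecast of 2.20 Å for C8-C5 is 0.03 Å longer than the calculated value and counts as a hit. At the oxygen end, the same structure holds O3-C9 at 1.90 Å. The forecast of 2.35 Å for O3-C9 is 0.45 Å longer than the calculated value. The guess that the carbon-carbon bond would be the tighter does not hold: O3-C9 is the shorter of the two.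

One definition before you go on: by bond order is meant the Wiberg bond order in the IAO basis, by charge the IAO charge, at B3LYP-D3(BJ)/def2-SVP. How far have the new bonds come? The saddle point carries a bond order of 0.39 for C8-C5 at the transition state and a bond order of 0.48 for O3-C9. Among the bonds already present, you find a bond order of 1.38 for C8-N7, a bond order of 1.34 for C5-C9 and a bond order of 1.17 for N7-O3. Set on the scale of the whole path, C8-C5 stands at 38% of its change in bond order, and O3-C9 stands at 47% of its change in bond order. The two forming bonds have made 42% of their change in bond order on average. The blind forecast that the transition state would be central holds: the transition state is central.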